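On seeing the structures, the forecaster thought of an oxygen that shifts across a five-membered ring. The reactant is `C[c:4]1[c:1](C)[nH][o:9][c:8]1=[O:6]` and the product is `C[C:4]([C@:1]1(C)N[O:9]1)=[C:8]=[O:6]`. In the drawn structures the ring oxygen O9 is bonded to the carbonyl carbon C8 and to the nitrogen. C1 carries a methyl group and is bonded to the same nitrogen and to C4, which bears the other methyl group. Two changes are written into the equation. C8-O9 breaks, which opens the five-membered ring. C1-O9 forms, which closes a three-membered ring of carbon, nitrogen and oxygen. C8 is left between C4 and O6 as the middle carbon of a ketene. The reacting atoms C1, C4, C8 and O9 make up a ring of four atoms at the transition state.

The forecaster reasoned that the reactant would give up the delocalisation that runs over the nitrogen, the ring carbons and the carbonyl group. It reasoned that the product would offer only a small ring with two heteroatoms and a reactive cumulene in exchange. The methyl group on C1 was expected to support some positive character at that carbon as the oxygen approaches, and the forecaster judged that this help would not offset the loss. The forecaster concluded that the step should be costly and should end above its starting point. From that energy difference the forecaster inferred that the transition state should look like the product. The old carbon-oxygen bond was therefore expected to be stretched a long way, and the new one was expected to be already close to bonding distance.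

The geometry of the saddle point comes before the energies. The calculation locates a transition state with a single imaginary frequency of 610i cm-1, and the path runs in one stage. For the bond that closes the small ring, the calculation gives a C1-O9 distance of 1.82 Å at the transition state, against a C1-O9 distance of 1.40 Å at the product end of the path. On this length, the blind forecast of 1.80 Å for C1-O9 at the transition state is 0.02 Å shorter than the calculated value and counts as a hit. For the bond that opens the five-membered ring, the calculation gives a C8-O9 distance of 1.99 Å, against a C8-O9 distance of 1.40 Å at the reactant end of the path. On this second length, the blind forecast of 1.98 Å for C8-O9 at the transition state is 0.01 Å shorter than the calculated value and counts as a hit.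

Distances alone leave open how much of the bonding has changed. A note on the analysis is needed here: the charges are IAO charges and the bond orders are of Wiberg's kind, in the IAO basis, at B3LYP-D3(BJ)/def2-SVP. By this analysis the calculation gives a bond order of 0.43 for C1-O9 at the transition state and a bond order of 0.34 for C8-O9. Expressed as progress, C1-O9 has covered 43% of the way to its product bond order, and C8-O9 has covered 66% of the way to its product bond order. For the pair, the two forming and breaking bonds have made 54% of their change in bond order on average. On where the saddle point lies along the path, the blind forecast that the transition state would be late does not hold: the saddle point is central.

The remaining question is how high the saddle point stands. The convention for the energies is this: unless something else is named, an energy here is an electronic energy at ωB97M-V/def2-TZVP on geometries from B3LYP-D3(BJ)/def2-SVP in the gas phase, and a barrier is counted from the minimum at the reactant end of the path. Between the two minima the calculation gives a reaction energy of 48.0 kcal/mol in electronic energy between the minima at the two ends of the path at ωB97M-V/def2-TZVP//B3LYP-D3(BJ)/def2-SVP in the gas phase. For the climb to the saddle point it gives a 78.8 kcal/mol barrier in electronic energy above the minimum at the reactant end of the path at ωB97M-V/def2-TZVP//B3LYP-D3(BJ)/def2-SVP in the gas phase. On the height of that climb, the blind forecast of 49.0 kcal/mol for the barrier in electronic energy above the minimum at the reactant end of the path at ωB97M-V/def2-TZVP//B3LYP-D3(BJ)/def2-SVP in the gas phase lies 29.8 kcal/mol under the calculated value.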